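Let us put on the board what the forecaster could see, and what not. It had the two reactants, `C=[C:6](C)[NH:5]N` and `N[CH:4]=[O:7]`, the product `C=[C:6](C)[O:7][CH:4](N)[NH:5]N`, and the list of bonds that change. It had no geometry of the saddle point and no energy of any kind.

We read the drawings ourselves. In the reactants N5 is bonded to C6, and C6 also carries a methyl group and a double bond to a terminal methylene. N5 carries a further amino nitrogen. In the other reactant C4 is double-bonded to O7 and bears an amino group. In the product N5 is bonded to C4 and O7 is bonded to C6. So N5-C4 forms, C6-O7 forms, N5-C6 breaks, and C4-O7 drops to a single bond. The reacting atoms C6, N5, C4 and O7 make a ring of four atoms at the transition state.

Now the forecaster's argument. The forecaster reasoned that a four-centred addition of a polar double bond to a polar single bond should be costly. It reasoned that the cramped ring would give poor overlap for both new bonds at once. The forecaster thought the substituents would do little to help. The neighbouring amino nitrogen was expected to make N5 somewhat more nucleophilic. The forecaster argued that N5 would be conjugated with the vinyl group, and it reasoned that this partial double-bond character should make the bond from N5 to C6 more expensive to stretch. The forecaster judged that the amino group on C4 would delocalise into the carbonyl, so that C4 should be a poorer electrophile than an aldehyde carbon. On the look of the transition state, the forecaster reasoned that both conjugations would have to be given up while the new bonds were only partly made. It also assumed that the product would not be markedly more stable than the reactants. From these two points the forecaster concluded that the transition state should be central, with N5-C4 expected to be partly formed and N5-C6 expected to be stretched but not broken.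

The saddle point and the energies are the RGD1 data set's: electronic energies at B3LYP-D3/TZVP in the gas phase, each side as the set optimised it, each molecule on its own. The set assigned the saddle point to this reaction with a trained classifier and reports no path followed from it at a DFT level. Bond orders (Wiberg, IAO basis) and IAO charges are ours, at B3LYP-D3(BJ)/def2-SVP on the set's geometries.

We take the geometry bond by bond, and we begin with the new bond to nitrogen. The optimised saddle point has N5-C4 at 1.54 Å at the transition state. The forecast of 2.05 Å for N5-C4 was 0.51 Å too long. Next to it on the board goes the bond that breaks, and here the structure shows N5-C6 at 1.80 Å. On this second distance: the forecast of 1.95 Å for N5-C6 was 0.15 Å too long, which counts as a hit. The fourth side of the ring we simply note: the calculation finds C6-O7 at 1.81 Å.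

How far has each bond changed in this one picture? In bond-order terms, N5-C4 has made 83% of its change in bond order, and N5-C6 has made 51% of its change in bond order. For the new bond to oxygen, C6-O7 has made 48% of its change in bond order. Over the set, the three forming and breaking bonds have made 61% of their change in bond order on average. As to where that places the saddle point between the two sides, the blind forecast that the transition state would be central does not hold: the saddle point is late.

Now the energies. Between the two sides we have a reaction energy of 7.0 kcal/mol. For the way back there is a 54.0 kcal/mol reverse barrier above the product. In the forward direction the data set's energies amount to a barrier of 60.9 kcal/mol above the separate reactants. The blind forecast of 44.0 kcal/mol for the barrier was 16.9 kcal/mol too low.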